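What can be read off the drawing, with no calculation at all? The methoxymethyl member is `COC[C:3](COC)=[S+:1][O-:2].C[C:4]#[CH:6]>>COC[C:3]1(COC)[S:1][O:2][CH:6]=[C:4]1C`, and the cyanomethyl member starts from `N#CC[C:3](CC#N)=[S+:1][O-:2]` with the same alkyne, `[CH:6]#[C:4]C`. The two groups that vary sit on C3, an atom that takes on a new bond. Behind one methylene on each arm stands the polar end: a methoxy group in one member, a cyano group in the other. Which bonds must change? C3-C4 forms and O2-C6 forms. The drawn double bond C3-S1 drops to a single bond, and the triple bond C4-C6 drops to a double bond. The product is a five-membered ring.

What could be argued from these drawings alone? The forecaster reasoned that the two groups had the same shape and that any difference would be electronic. It expected the alkyne to donate into the empty orbital of the dipole. The forecaster reasoned that the cyano groups would draw electron density away and lower that orbital. The forecaster reasoned that the methoxymethyl groups would donate mildly and that their ether oxygens would stabilize the reactant near the charged sulfur. The forecaster expected the cyanomethyl member to have the lower barrier and guessed how wide the gap would be.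

Barriers are counted from the separated molecules; unless something else is named they are given in electronic energy, in the gas phase, at ωB97M-V/def2-TZVP//B3LYP-D3(BJ)/def2-SVP. The blind forecast that the cyanomethyl member would have the lower barrier does not hold: the barrier in electronic energy above the separated molecules at ωB97M-V/def2-TZVP//B3LYP-D3(BJ)/def2-SVP in the gas phase for the methoxymethyl member, 23.4 kcal/mol, is lower than that for the cyanomethyl member, 25.2 kcal/mol. As for the width of the separation, the blind forecast of 2.0 kcal/mol for the gap by which the cyanomethyl member would lie below the other, both barriers taken in electronic energy above the separated molecules at ωB97M-V/def2-TZVP//B3LYP-D3(BJ)/def2-SVP in the gas phase, came out 3.8 kcal/mol too large. Set side by side, the barrier in electronic energy above the separated molecules at ωB97M-V/def2-TZVP//B3LYP-D3(BJ)/def2-SVP in the gas phase of the methoxymethyl member lies 1.8 kcal/mol below that of the cyanomethyl member.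

What has to be known next is what each saddle point looks like. The varied groups stand on C3. The next bond to ask about is C3-C4. How long is it, and how long is its partner O2-C6? The optimised structures show lengths of 2.29 Å for C3-C4 and 2.09 Å for O2-C6 at the transition state of the methoxymethyl member, beside lengths of 2.33 Å for C3-C4 and 2.09 Å for O2-C6 at the transition state of the cyanomethyl member. For C3-C4 alone, C3-C4 at the transition state of the methoxymethyl member, 2.29 Å, is shorter than that bond at the transition state of the cyanomethyl member, 2.33 Å.

Length is one measure; how far has each bond come on its way? The bond orders are of Wiberg's kind, in the IAO basis, at B3LYP-D3(BJ)/def2-SVP. At the transition state of the methoxymethyl member, C3-C4 and O2-C6 are about equally far along. Across the pair, the two members are about the same in the O2-C6 distance, the share of its change in bond order that C3-C4 has made and the share of its change in bond order that O2-C6 has made, all at the transition state. And where on the path do these saddle points stand? The transition state is early in both members.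

Where does the step end? The reaction energy in electronic energy between the separate, relaxed molecules of the two sides at ωB97M-V/def2-TZVP//B3LYP-D3(BJ)/def2-SVP in the gas phase for the cyanomethyl member, -51.7 kcal/mol, and that for the methoxymethyl member, -51.9 kcal/mol, are about the same.

How far does the gap hang on the method used? The barrier in electronic energy above the separated molecules at B3LYP-D3(BJ)/def2-SVP in the gas phase for the cyanomethyl member, 14.7 kcal/mol, is higher than that for the methoxymethyl member, 12.6 kcal/mol.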